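Where between the closed ring and the open chain does the transition state of this step lie?

The step as drawn is `COC(=O)[C:5]1=[CH:8][O:9][C:4]1(C)C>>COC(=O)[C:5]([CH:8]=[O:9])=[C:4](C)C`. The step drawn here, read from left to right, is a four-electron ring opening of a 2H-oxete.

The reactant contains a four-membered ring. Its ring atoms are C4, C5, C8 and O9. C4 bears two methyl groups and is bonded to O9 and C5. C5 bears the ester group and is double-bonded to C8, which carries one hydrogen and is bonded to O9.

Which bonds must change? O9-C4 breaks, and no two atoms that were apart become bonded. The drawing of the product settles the rest: C8-C5 drops to a single bond, O9-C8 rises to a double bond, and C5-C4 rises to a double bond. C5 then carries the ester group and a carbonyl group made of C8 and O9, and the two methyl groups stay on C4.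

Is there one saddle point linking these two ends? The calculation locates a structure with a single imaginary frequency of 411i cm-1.

How far has the breaking bond stretched there? The optimised structures have O9-C4 at 1.51 Å at the reactant end of the path and O9-C4 at 2.12 Å at the transition state.

How much of that bond remains? Bond orders are Wiberg bond orders in the IAO basis and charges are IAO charges, at B3LYP-D3(BJ)/def2-SVP. The saddle point carries a bond order of 0.37 for O9-C4 at the transition state, and O9-C4 has covered 61% of the way to its product bond order.

What of the bonds around the rest of the ring? The same structure has a bond order of 1.48 for O9-C8, a bond order of 1.13 for C5-C4 and a bond order of 1.38 for C8-C5.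

How does the charge shift at the two ends of the breaking bond? O9 carries a charge of -0.36 e on O9 at the reactant end of the path and a charge of -0.45 e on O9 at the transition state. C4 carries a charge of 0.26 e on C4 at the reactant end of the path and a charge of 0.31 e on C4 at the transition state.

Does the bond reorganisation come in separate stages? Along the path the bonds change in one stage.

Where, then, does this point stand on the way from ring to chain? The transition state is late.

How high is the climb to it? Unless something else is named, an energy here is an electronic energy at ωB97X-D/def2-TZVP on geometries from B3LYP-D3(BJ)/def2-SVP in the gas phase, and a barrier is counted from the minimum at the reactant end of the path. The calculation gives a barrier of 23.8 kcal/mol above the minimum at the reactant end of the path, in electronic energy at ωB97X-D/def2-TZVP//B3LYP-D3(BJ)/def2-SVP in the gas phase.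

And where does the step end, once the open chain has formed? The path closes with a -14.6 kcal/mol reaction energy between the minima at the two ends of the path, in electronic energy at ωB97X-D/def2-TZVP//B3LYP-D3(BJ)/def2-SVP in the gas phase.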